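`COc1cc[c:8]([O:3][CH2:1]/[CH:6]=[CH:4]/C)[cH:9][cH:2]1`

Two bonds carry this rearrangement: C9-C4 forms and O3-C1 breaks. In `COc1cc[c:8]([O:3][CH2:1]/[CH:6]=[CH:4]/C)[cH:9][cH:2]1` the oxygen O3 links the ring carbon C8 to the methylene C1 of a butenyl chain, and C9 is the ring carbon next to C8. In `COC1=[CH:2][C@@H:9]([C@@H:4](C)[CH:6]=[CH2:1])[C:8](=[O:3])C=C1` the chain hangs from C9 through C4. As drawn, C8-O3 rises to a double bond, and so does C1-C6, while C6-C4 drops to a single bond. The benzene ring of the starting ether has become a cyclohexadienone.

At the saddle point, six of the seven labelled atoms form a ring, in a boat shape; one bond that changes lies outside that ring. The saddle point and the minima on both sides were optimised at B3LYP-D3(BJ)/def2-SVP in the gas phase. All other levels discussed below are single points on those geometries. What remains open is how high the barrier is, and by how much the number differs once the level is exchanged.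

A convention comes before any energy: unless something else is named, an energy here is an electronic energy at B3LYP-D3(BJ)/def2-SVP in the gas phase, and a barrier is counted from the reactant at its lowest located minimum.

The shifts are taken in order of the levels' names. With the dispersion term left out, set against B3LYP-D3(BJ)/def2-SVP, B3LYP/def2-SVP//B3LYP-D3(BJ)/def2-SVP raises the barrier, counted from the reactant at its lowest located minimum, by 5.2 kcal/mol, both in electronic energy in the gas phase. With the other basis set as well, set against B3LYP-D3(BJ)/def2-SVP, B3LYP/6-31G(d)//B3LYP-D3(BJ)/def2-SVP raises the barrier, counted from the reactant at its lowest located minimum, by 4.2 kcal/mol, both in electronic energy in the gas phase. Turning to the next level, set against B3LYP-D3(BJ)/def2-SVP, M06-2X/6-311+G(d,p)//B3LYP-D3(BJ)/def2-SVP raises the barrier, counted from the reactant at its lowest located minimum, by 6.8 kcal/mol, both in electronic energy in the gas phase. Two levels of a further family remain. For one of them, set against B3LYP-D3(BJ)/def2-SVP, ωB97X-D/def2-SVP//B3LYP-D3(BJ)/def2-SVP raises the barrier, counted from the reactant at its lowest located minimum, by 8.8 kcal/mol, both in electronic energy in the gas phase. For its companion, set against B3LYP-D3(BJ)/def2-SVP, ωB97M-V/def2-TZVP//B3LYP-D3(BJ)/def2-SVP raises the barrier, counted from the reactant at its lowest located minimum, by 7.4 kcal/mol, both in electronic energy in the gas phase.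

What do these shifts mean for the barriers themselves? The geometry's own level yields a barrier in electronic energy above the reactant at its lowest located minimum at B3LYP-D3(BJ)/def2-SVP in the gas phase that comes to 34.6 kcal/mol. The single points then give a barrier in electronic energy above the reactant at its lowest located minimum at B3LYP/def2-SVP//B3LYP-D3(BJ)/def2-SVP in the gas phase that comes to 39.7 kcal/mol. Next in the same order stands a barrier in electronic energy above the reactant at its lowest located minimum at B3LYP/6-31G(d)//B3LYP-D3(BJ)/def2-SVP in the gas phase that comes to 38.7 kcal/mol. The calculation finds a barrier in electronic energy above the reactant at its lowest located minimum at M06-2X/6-311+G(d,p)//B3LYP-D3(BJ)/def2-SVP in the gas phase that comes to 41.3 kcal/mol. The two remaining single points return a barrier in electronic energy above the reactant at its lowest located minimum at ωB97X-D/def2-SVP//B3LYP-D3(BJ)/def2-SVP in the gas phase that comes to 43.4 kcal/mol and a barrier in electronic energy above the reactant at its lowest located minimum at ωB97M-V/def2-TZVP//B3LYP-D3(BJ)/def2-SVP in the gas phase that comes to 42.0 kcal/mol.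

How does the product stand relative to the ether at its own level of optimisation? The computed answer is a 10.8 kcal/mol reaction energy in electronic energy between the separate, relaxed molecules of the two sides at B3LYP-D3(BJ)/def2-SVP in the gas phase.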